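`C[S@+:3]([CH-:9]c1ccco1)[C:7](C)(C)[CH3:6]`

The sulfur S3 in `C[S@+:3]([CH-:9]c1ccco1)[C:7](C)(C)[CH3:6]` carries three carbons: a methyl group, C7 and C9. C9, drawn with a formal negative charge and one hydrogen, bears a furan ring at the ring carbon next to the ring oxygen, and S3 is drawn with the formal positive charge. C7 stands next to S3 and carries two methyl groups and C6, a third methyl carbon; one of the hydrogens on C6 is named H6. The product side holds `C[S:3][CH2:9]c1ccco1` and `C[C:7](C)=[CH2:6]`. The step drawn here, read from left to right, is an alpha',beta elimination of a free sulfonium ylide over five centres, the ylide carbon taking the beta hydrogen, giving an alkene and a sulfide.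

On the product side, H6-C9 is the new bond, and H6-C6 and C7-S3 are gone. H6 passes from C6 to C9, and C9 now holds two hydrogens beside the furan ring. S3 is a neutral sulfur with two carbon partners, the methyl group and C9. C6-C7 rises to a double bond. The alkene has C6 as a methylene end and C7 carrying the two methyl groups. Both molecules on the right are neutral.

Electronic energies in the gas phase are used throughout; reaction energies are differences between the separate, relaxed molecules of the two sides; one set of geometries, optimised at B3LYP-D3(BJ)/def2-SVP, serves both levels. This step's reaction energy reads -20.7 kcal/mol at B3LYP-D3(BJ)/def2-SVP and -22.3 kcal/mol at ωB97M-V/def2-TZVP; the shift is -1.6 kcal/mol. For this class (62 counted steps), the shift has its median at +2.9 kcal/mol; +0.6 kcal/mol to +4.4 kcal/mol holds eight of ten; this step, one of those counted, lies under that span. As to a further step of the class, the reaction energy at ωB97M-V/def2-TZVP is estimated as the one at B3LYP-D3(BJ)/def2-SVP plus 2.9 kcal/mol, usually to within 2.3 kcal/mol (how far that span reaches from its median); it is the shift's spread that the margin measures: how near either level comes to the true value is another matter; the margin, 2.3 kcal/mol, is more than half of the median's 2.9 kcal/mol: the rule tells which way the reaction energy shifts rather than by how much. Applied to this step, the rule turns -20.7 kcal/mol into -17.8 kcal/mol (plus 2.9 kcal/mol), where ωB97M-V/def2-TZVP gives -22.3 kcal/mol, a gap of 4.5 kcal/mol, outside the margin; without the median shift the two values lie 1.6 kcal/mol apart: on this step the rule widens the gap.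

How often such an estimate holds was counted on some computed cases of the class; for further cases it may hold less often.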